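Let us begin with what stands on the board. One molecule is `C=C[C:2]([CH:3]=[CH2:9])=[O:4]`, with O4 double-bonded to C2. C2 carries two vinyl groups: one is C3 with its methylene end C9, and the other stays unlabelled. The other molecule is `C/[CH:7]=[CH:8]\C`. Here C7 and C8 are joined by a double bond, each of them bears one methyl group and one hydrogen, and the two methyl groups are drawn cis.

Now we draw the whole change: `C=C[C:2]([CH:3]=[CH2:9])=[O:4].C/[CH:7]=[CH:8]\C>>C=C[C:2]1=[CH:3][CH2:9][C@H:7](C)[C@H:8](C)[O:4]1`. C9-C7 forms and O4-C8 forms, so a ring of six atoms closes through O4, C2, C3, C9, C7 and C8. As drawn, C2-O4 drops to a single bond, C3-C2 rises to a double bond, C9-C3 drops to a single bond and C7-C8 drops to a single bond. The unlabelled vinyl group on C2 stays outside the ring, and the two methyl groups end up on C7 and C8.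

Where, then, is the fork? The two paths make the same two bonds and go by their names. The exo path leads to `C=C[C:2]1=[CH:3][CH2:9][C@H:7](C)[C@H:8](C)[O:4]1`. The endo path leads to `C=C[C:2]1=[CH:3][CH2:9][C@@H:7](C)[C@@H:8](C)[O:4]1`. These two products are mirror images, and each path gives both, so the drawn configuration at C7 and C8 does not set the paths apart.

The forecaster reasoned that the methyl groups would offer the diene interior no attraction. It reasoned that they would bring only their size. The forecaster pictured the endo path placing the methyl on C8 close to the vinyl group on C2 and expected a penalty from that. It thought that the exo path would send both methyl groups into open space. The forecaster expected that the exo path would have the lower barrier.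

Unless the sentence names something else, read every energy as electronic energy at ωB97M-V/def2-TZVP on geometries from B3LYP-D3(BJ)/def2-SVP in the gas phase and every barrier as measured from the separated molecules. The blind forecast that the exo path would have the lower barrier does not hold: the barrier in electronic energy above the separated molecules at ωB97M-V/def2-TZVP//B3LYP-D3(BJ)/def2-SVP in the gas phase on the endo path, 22.0 kcal/mol, and that on the exo path, 22.4 kcal/mol, are about the same.

As a single gap between the two paths, the barrier in electronic energy above the separated molecules at ωB97M-V/def2-TZVP//B3LYP-D3(BJ)/def2-SVP in the gas phase of the exo path and that of the endo path lie 0.4 kcal/mol apart, which counts as about the same. The endo path and the exo path lie too close to name a winner.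

Now we go to the saddle points, where the reacting atoms form a ring of six atoms on both paths. The exo saddle point has lengths of 2.06 Å for C9-C7 and 2.16 Å for O4-C8 at the exo transition state. The endo saddle point comes with lengths of 2.04 Å for C9-C7 and 2.19 Å for O4-C8 at the endo transition state.

To speak of how far each bond has come, we need a scale: the bond orders are of Wiberg's kind, in the IAO basis, at B3LYP-D3(BJ)/def2-SVP. Taking the endo path by itself, at the endo transition state, O4-C8 is less advanced than C9-C7. Along the reaction coordinate, the transition state is early in both paths. We now set the two structures side by side: the two paths are about the same in the C9-C7 distance, the share of its change in bond order that C9-C7 has made and the share of its change in bond order that O4-C8 has made, all at the transition state.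

Past the saddle points stand the two products we drew, and for them the reaction energy in electronic energy between the separate, relaxed molecules of the two sides at ωB97M-V/def2-TZVP//B3LYP-D3(BJ)/def2-SVP in the gas phase on the endo path, -34.5 kcal/mol, and that on the exo path, -34.5 kcal/mol, are about the same. Finally, we put up the second pair of barriers: the barrier in electronic energy above the separated molecules at B3LYP-D3(BJ)/def2-SVP in the gas phase on the endo path, 15.5 kcal/mol, and that on the exo path, 15.7 kcal/mol, are about the same.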